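Start with the groups around the reacting atoms, as the drawing gives them: `CCC[C:2](/[CH:4]=[N:6]/C)=[C:7](\C)[CH3:3]>>CCC/[C:2](=[CH:4]/[NH:6]C)[C:7](C)=[CH2:3]`. As drawn, from left to right, this step is a [1,5] sigmatropic shift of hydrogen from a methyl group, cis to the imine carbon and facing the lone pair of nitrogen, to the nitrogen of a 1-azadiene, giving a dienamine.

What do you have on the left? One open chain. N6 carries a methyl group, and C4, the imine carbon, carries one hydrogen. C2, its neighbour along the chain, bears a propyl chain. C7, the other end of the carbon-carbon double bond, bears two methyl groups, and one of them is C3, the carbon that holds H3. Now count along the chain from C3 to N6, and you pass C3, C7, C2, C4 and N6: five atoms in a row, with H3 on the first of them on the left and on the last of them on the right.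

What do you have on the right? Again one open chain, the dienamine. Which bond is new? H3-N6 forms. Which bond is gone? H3-C3 breaks. And what about the atoms between those two ends? C3-C7 rises to a double bond, and C2-C4 rises to a double bond. C7-C2 drops to a single bond, and C4-N6 drops to a single bond. What has become of C3? It is a methyl carbon on the left and a methylene end on the right.

The class is one in which one molecule becomes another; the geometries, the harmonic frequencies and the energies all come from one level, B3LYP-D3(BJ)/def2-SVP in the gas phase; a reaction energy here is the product side's energy less the reactant side's, taken between the reactant and the product, each at its lowest located minimum; 298.15 K, every species an ideal gas at 1 atm. This step's reaction energy is 6.3 kcal/mol in electronic energy and 6.8 kcal/mol in free energy: a correction of +0.5 kcal/mol. The entropy term alone comes to +0.1 kcal/mol: as many molecules leave as entered, and what changes is mostly vibration; the rest of the correction, +0.4 kcal/mol, is zero-point energy and thermal enthalpy. Class aside, over 14,077 computed steps in which one molecule becomes another, none larger than 26 non-hydrogen atoms, the middle one of the corrections is 0.0 kcal/mol; four in five stay between -1.7 kcal/mol and +2.8 kcal/mol; for any such step of a class not counted here the electronic reaction energy stands as the estimate; margin 2.8 kcal/mol. Set apart as this class, 71 counted steps show a median correction of +1.2 kcal/mol, with +0.7 kcal/mol to +2.0 kcal/mol for four in five; this step's own correction lies under that range. The finer rule puts the reaction energy in free energy of a further step of the class at its electronic reaction energy plus 1.2 kcal/mol, margin 0.8 kcal/mol, as far as that range reaches from the median; neither margin says how accurate a reaction energy is at this level: each measures the spread of the correction. Here the rule by the count of molecules leaves 6.3 kcal/mol as it stands, and the calculation gives 6.8 kcal/mol: a gap of 0.5 kcal/mol, inside that rule's margin of 2.8 kcal/mol. The class's rule on this step: 6.3 kcal/mol plus 1.2 kcal/mol gives 7.5 kcal/mol, 0.7 kcal/mol from the computed 6.8 kcal/mol, inside the class's margin of 0.8 kcal/mol; the nearer estimate is the coarser one; since the class's margin is the longer side of the class's range, a step beyond the end nearer the median can still lie inside that margin.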